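In `CO[C:6](=[CH2:9])[O:4][CH2:1][C:2](c1ccncc1)=[CH2:5]>>CO[C:6]([CH2:9][CH2:5][C:2](c1ccncc1)=[CH2:1])=[O:4]`, the bond C9-C5 has to form and the bond O4-C1 has to break. As drawn, from left to right, this step is a Claisen-type [3,3]-sigmatropic rearrangement of an allyl vinyl or allyl aryl ether, sulfide or amine. Read along the chain, the atoms run C9, C6, O4, C1, C2, C5, and the reacting atoms form a ring of six atoms at the transition state, in the shape of a boat. In the reactant, C6 bears the methoxy group and a double bond to C9, while C2 bears the pyridine ring and a double bond to C5. Across the step, C6-O4 rises to a double bond, C1-C2 rises to a double bond, and C9-C6 and C2-C5 each drop to a single bond. The product carries a methyl ester at C6.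

How high is the saddle point between these structures? Which number deserves the name barrier, given that one saddle point can be quoted in several kinds of energy? And from which point on the path does the count start?

A frame comes first: the setting, unless another is named: electronic energy, ωB97M-V/def2-TZVP//B3LYP-D3(BJ)/def2-SVP, the gas phase, with a barrier measured from the reactant at its lowest located minimum. The climb to the saddle point in the calculation comes out as a barrier that comes to 25.9 kcal/mol in electronic energy above the reactant at its lowest located minimum at ωB97M-V/def2-TZVP//B3LYP-D3(BJ)/def2-SVP in the gas phase. Zero-point energy is the vibrational energy that a molecule retains even in its lowest quantum state. With that term in the count, the step shows a barrier that comes to 24.4 kcal/mol in electronic energy with zero-point energy above the reactant at its lowest located minimum at ωB97M-V/def2-TZVP//B3LYP-D3(BJ)/def2-SVP in the gas phase. Its size appears in a further comparison: at B3LYP-D3(BJ)/def2-SVP in the gas phase, electronic energy with zero-point energy in place of electronic energy lowers the barrier, counted from the reactant at its lowest located minimum, by 1.5 kcal/mol.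

Enthalpy is the next kind of energy, and here the step has a barrier that comes to 24.2 kcal/mol in enthalpy above the reactant at its lowest located minimum at ωB97M-V/def2-TZVP//B3LYP-D3(BJ)/def2-SVP in the gas phase. Free energy comes after it: the harmonic treatment gives a barrier that comes to 25.1 kcal/mol in free energy (harmonic, 1 atm) above the reactant at its lowest located minimum at ωB97M-V/def2-TZVP//B3LYP-D3(BJ)/def2-SVP in the gas phase. At B3LYP-D3(BJ)/def2-SVP in the gas phase, free energy (harmonic, 1 atm) in place of electronic energy moves the barrier, counted from the reactant at its lowest located minimum, by 0.8 kcal/mol: the two values count as about the same. The low modes then receive their own treatment, and the step shows a barrier that comes to 24.7 kcal/mol in free energy (low modes after Grimme, 1 atm) above the reactant at its lowest located minimum at ωB97M-V/def2-TZVP//B3LYP-D3(BJ)/def2-SVP in the gas phase. The standard state is the last entry: that same treatment at the other standard state gives a barrier that comes to 24.7 kcal/mol in free energy (low modes after Grimme, 1 M) above the reactant at its lowest located minimum at ωB97M-V/def2-TZVP//B3LYP-D3(BJ)/def2-SVP in the gas phase. For the harmonic treatment, the same switch brings a barrier that comes to 25.1 kcal/mol in free energy (harmonic, 1 M) above the reactant at its lowest located minimum at ωB97M-V/def2-TZVP//B3LYP-D3(BJ)/def2-SVP in the gas phase.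

Where does the count start? The barriers so far all take the same zero, and the path has a starting point of its own, the minimum at its reactant end. That starting point gives a barrier that comes to 25.0 kcal/mol in electronic energy above the minimum at the reactant end of the path at ωB97M-V/def2-TZVP//B3LYP-D3(BJ)/def2-SVP in the gas phase.

What remains is where the step leads, to the product `C=C(CCC(=O)OC)c1ccncc1`. The step shows a reaction energy that comes to -36.5 kcal/mol in electronic energy between the minima at the two ends of the path at B3LYP-D3(BJ)/def2-SVP in the gas phase. The step has a reaction energy that comes to -37.6 kcal/mol in electronic energy between the minima at the two ends of the path at ωB97M-V/def2-TZVP//B3LYP-D3(BJ)/def2-SVP in the gas phase.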